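`[H]/N=C(/N)c1ccc2ccc(C[N:3](S(C)(=O)=O)[CH:5]3[CH2:4][CH2:1][N:2](S(=O)(=O)c4cc(Cl)sc4Cl)[CH2:7][CH2:6]3)cc2c1`

I count the rings first. There is a naphthalene, a piperidine and a thiophene. A methylene and N3 join the naphthalene to the piperidine at C5. A sulfonyl group joins N2 of the piperidine to the thiophene.

`[H]/N=C(/N)c1ccc2ccc(C[N:3](S(C)(=O)=O)[CH:5]3[CH2:4][CH2:1][N:2](S(=O)(=O)c4cc(Cl)sc4Cl)[CH2:7][CH2:6]3)cc2c1`

The naphthalene also carries an amidine at its far end. N3 also carries a methylsulfonyl group. The thiophene has a chlorine on each carbon beside its sulfur. Now I walk the moving part: C4-C1-N2-C7-C6-C5. Each atom of that chain is a ring atom. It is the whole piperidine, from C4 round through N2 and on to C5. What happens here is a piperidine ring moving out of its chair. The sulfonyl group on N2 and the arm on C5 ride along. The geometries and energies were computed with a neural network potential named OrbMol v2. Before I open the numbers, I set the forecast down.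

The forecaster began from cyclohexane and treated this ring as that ring with its substituents adjusting the values. It reasoned that the arylsulfonyl group on N2 flattened that nitrogen and drew its lone pair toward sulfur, leaving softer torsions about C1-N2 and N2-C7 than a tetrahedral carbon offers. It also noted that with no axial hydrogen on N2 the crest carried fewer eclipsing contacts, and it took both effects to lower the barrier and the end state a little. For N3 on C5 it saw a bulky tertiary sulfonamide, comfortable in the starting chair, roughly isoclinal in the twist-boat and free to rotate away from the ring hydrogens, which gave a small penalty that partly cancelled the softening at N2. It thought this group added little at the crest, as the distortion sat mostly on the far side of the ring. The dichlorothiophene and naphthalene it set aside as remote and flexible, allowing only faint dispersive help to the end form if they folded. It settled on a barrier a little below that of cyclohexane and a modest uphill end state.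

Now the calculation. I start with the geometry. The chair is the one in which N3 on C5 is equatorial. The two minima are a chair and a twist-boat. In the chair the ring's puckering amplitude is 0.54 Å, at the saddle point 0.53 Å, in the twist-boat 0.74 Å. Another reading comes next. The angle sum at N2 reads 356° at the saddle, against about 355° in the chair and about 350° in the twist-boat. Now I hold the forecast up against each energy in turn. Barriers count from the first minimum, in gas-phase electronic energy. The ring faces a climb of 9.5 kcal/mol to the saddle point. The path started from one initial conformer. Here is my first verdict. On the barrier the forecaster named 9.8 kcal/mol, which is 0.3 kcal/mol too high. Then I take the end form. Counted from the start, the final form is 5.1 kcal/mol higher. On the end minus the start the forecaster named 4.8 kcal/mol, which is 0.3 kcal/mol too low. The twist-boat sits behind a barrier of 4.4 kcal/mol for the way back. The potential approximates ωB97M-V/def2-TZVPD. I keep that note beside every figure here. The other chair lies beyond this step and was left out.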